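What actually comes apart in this molecule, and what stands on each side of the step?

Let us begin with the groups on the reacting atoms, in the step as drawn: `O=[N+]([O-])c1cccc([C@:5]2(C(F)(F)F)[CH2:4][C:1](=O)[O:3]2)c1>>O=[C:1]=[CH2:4].O=[N+]([O-])c1cccc([C:5](C(F)(F)F)=[O:3])c1`. C5 carries a trifluoromethyl group and a phenyl ring with a nitro group in the meta position. C4 is a methylene carbon with two hydrogens. C1 carries a carbonyl oxygen, and O3 links C1 to C5. The step drawn here, read from left to right, is a [2+2] cycloreversion of a beta-lactone to a ketene and a carbonyl compound.

The left side is one molecule, the beta-lactone, and its ring has four atoms. The right side holds two molecules. One is ketene itself, `[CH2:4]=[C:1]=O`, built on C1 and C4. The other is a trifluoromethyl ketone, `[O:3]=[C:5](c1cccc([N+](=O)[O-])c1)C(F)(F)F`, whose carbonyl group is made of C5 and O3.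

Two bonds of the ring break: C4-C5 and O3-C1. The two other ring bonds each gain a second bond: C4-C1 rises to a double bond, and C5-O3 rises to a double bond. Both double bonds join atoms that are already neighbours in the lactone. C1 ends with two double bonds, one to C4 and one to its carbonyl oxygen. O3, bound to two carbons in the ring, ends bound to C5 alone. C5 has four different groups in the lactone and is a stereocentre as drawn; in the ketone it has three partners, and the drawing marks no stereocentre there.

Both levels are run on one set of geometries, from B3LYP-D3(BJ)/def2-SVP; by reaction energy is meant the difference between the separate, relaxed molecules of the two sides; the energies are electronic, in the gas phase. This step's reaction energy is 31.1 kcal/mol at M06-2X/def2-TZVP and 32.8 kcal/mol at ωB97M-V/def2-TZVP: the reaction energy shifts by +1.7 kcal/mol. For this class (167 counted steps), the shift has a median of +1.6 kcal/mol, eight of ten from +1.0 kcal/mol to +2.1 kcal/mol; this step is among those counted and lies inside that span. For a further step of this class, the class's rule gives that step's reaction energy at ωB97M-V/def2-TZVP as the one at M06-2X/def2-TZVP plus 1.6 kcal/mol, with a margin of 0.6 kcal/mol (how far that span reaches from its median); it is the shift's spread that the margin measures: how near either level comes to the true value is another matter. For this step the rule yields 31.1 kcal/mol plus 1.6 kcal/mol, that is 32.7 kcal/mol; at ωB97M-V/def2-TZVP the calculation gives 32.8 kcal/mol, 0.1 kcal/mol away, inside the margin.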